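Study note on one step: `c1c2c(cc(CSc3n[c:3](cc(Cl)n3)[Cl:6])cc2)ccc1.[n-:2]1cccn1>>[Cl-:6].[c:3]1(-[n:2]2cccn2)cc(nc(SCc2cc3c(cccc3)cc2)n1)Cl`.

The forecaster thought the ring of the substrate would be strongly activated, since its two nitrogens could take up the negative charge. In kind, the step is an attack of an anionic nucleophile on a halogen-bearing aromatic carbon. Reading the drawing: the substrate is a six-membered ring with two nitrogens and two chlorine-bearing carbons, and the ring carbon between the nitrogens carries the sulfur. C3 bears Cl6. The pyrazolide is a five-membered ring with two adjacent nitrogens, and N2 carries the formal negative charge as drawn. C3-N2 forms and Cl6-C3 breaks. In the products the other chlorine stays on the ring and chloride is the second product.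

For the barrier, the forecaster reasoned that the anion would be considerably bound to the substrate at first. Part of that binding should be given up to reach the carbon, and the activated ring should keep the cost down. The forecaster thought the pyrazolide would be a delocalised, fairly weak nucleophile and chloride a good leaving group. The forecaster expected the new bond to be largely made at the transition state and the old bond to be stretched. It reasoned that a stabilised nucleophile would need to come rather close before charge could flow into the ring. It also expected the chloride to begin departing as the ring accepted charge.

On to the calculation. The source of energies and structures is OrbMol v2, which is a neural network potential. Gas-phase electronic energy is meant, counted from the complex of the two partners.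

The step has a barrier that comes to 6.6 kcal/mol. The blind guess of 13.0 kcal/mol for the barrier lies 6.4 kcal/mol over the calculated value. Next comes a reaction energy that comes to -33.4 kcal/mol from start to end of the path, the products staying together as one complex. One conformer and arrangement of the partners was followed, and a lower one may exist.

Now the geometry of the saddle point. Wiberg bond orders and charges stem from GFN2-xTB.

Take C3-N2. The product has C3-N2 measuring 1.41 Å at the product end, and the saddle point has a C3-N2 separation of 2.10 Å in the transition structure. The forecast of 1.87 Å for C3-N2 is 0.23 Å shorter than the calculated value. The same picture carries a C3-N2 bond order of 0.33.

The other bond is Cl6-C3. The saddle point shows a Cl6-C3 bond order of 0.93. For its length, the reactant side has Cl6-C3 measuring 1.73 Å at the reactant end, and the saddle point has a Cl6-C3 separation of 1.76 Å in the transition state. The guess of 2.10 Å for Cl6-C3 is 0.34 Å longer than the calculated value. The potential approximates ωB97M-V in def2-TZVPD. The energy of the saddle point was lowered by three tenths of a kcal/mol, a shift fitted to DFT on similar steps.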